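The groups that sit on and next to the reacting atoms can be read straight off the reaction as drawn, `CC(C)(C)[C:6]1=[CH:4][C@:3]2(Cl)[C:5](=O)[O:10][C@H:9]1[CH:8]=[CH:1]2>>O=[C:5]=[O:10].CC(C)(C)[c:6]1[cH:9][cH:8][cH:1][c:3](Cl)[cH:4]1`. As drawn, from left to right, this step is a retro-Diels-Alder loss of carbon dioxide from the bicyclic adduct of a 2-pyrone and an alkyne. The reactant is a bicycle with C3 and C9 as its bridgeheads, and three two-atom bridges run between them: C4 and C6, C1 and C8, and the ester bridge of C5 and O10. Of the reacting atoms, C3 carries the chlorine and no hydrogen: its four neighbours are the chlorine, C1, C4 and C5. C9, the other bridgehead, carries one hydrogen, and its remaining neighbours are O10, C6 and C8. C5 is the carbonyl carbon of the ester, joined to C3, to O10 and to its carbonyl oxygen. O10 links C5 to C9. The tert-butyl group stands on C6, directly next to C9, and C6 has no hydrogen. C1, C4 and C8 each carry one hydrogen. The chlorine thus stands on one bridgehead and the tert-butyl group beside the other.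

Two bonds are drawn as breaking, C3-C5 and C9-O10, and each joins a bridgehead to one end of the ester bridge. No bond is drawn as forming between atoms that were apart: every pair bonded in the products is already bonded in the reactant. The ester bridge leaves as carbon dioxide, in which O10-C5 rises to a double bond. What stays behind is the six-membered carbon ring of C3, C4, C6, C9, C8 and C1. In the reactant this ring has C4-C6 and C1-C8 drawn as double bonds, with C3 and C9 as its saturated carbons. In the product it is a benzene ring, and C3-C1, C3-C4, C8-C9 and C9-C6 gain double-bond character. The substituents stay on their carbons, the chlorine on C3 and the tert-butyl group on C6. C4 stands between those two carbons, so the two groups are meta to each other on the benzene ring. C9 keeps its hydrogen.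

How far a bond has come means the share that it has made of its change in Wiberg bond order between the path's two ends; energies are electronic, at B3LYP-D3(BJ)/def2-SVP, in the gas phase, counted from the minimum at the reactant end of the path. 14.6 kcal/mol is the barrier, -54.1 kcal/mol the reaction energy. The saddle point has C3-C5 at 1.81 Å (bond order 0.59) and C9-O10 at 1.89 Å (bond order 0.47). On the mean the two breaking bonds have come 40% of their way at the saddle point; the 372 steps of its class computed alike show a median of 39%, eight of ten between 36% and 41%: this step lies at the upper edge of that span, within a point of its end. These steps split at their median reaction energy, -53.4 kcal/mol: the more downhill half has its saddle points at a median of 39%, the other half at 39%: within a point of each other: in this class the two halves do not part; this step is of the more downhill half. The 167 classes computed alike, cut in three by their median reaction energies: in the most downhill third (-107.9 kcal/mol to -35.0 kcal/mol) the classes' saddle points lie at a median of 26%, in the middle third at 39%, in the third at the uphill end (-7.8 kcal/mol to +38.4 kcal/mol) at 51%; this step's class, at -53.4 kcal/mol, is of the first third; for related steps textbooks know this direction, the more downhill the earlier the saddle point, as the Hammond postulate. Over the steps of this step's class the bond in C3-C5's place is the further along at the saddle point in 0 of every 100, the one in C9-O10's place in 83; in 17 the two are level or no call can be made; for this step no call can be made. Eight of ten or more of the steps of this step's class keep within 3 points of its median; allow for as much on a next step of the class.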